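The task is to follow the reaction `C[C:7](C)=[O+:1][O-:3].CC(=O)OCCC[SH:8]>>CC(=O)OCCC[S:8][C:7](C)(C)[O:1][OH:3]` along its path from the reactant end to the product end, and to state where the transition state lies, how high the barrier is and how the changing bonds run relative to one another.

Two bonds have to be made and one broken: C7-S8 and O3-H8 form, and S8-H8 breaks. H8 thus passes from S8 to O3, and S8 becomes attached to C7, in the same step. As drawn, from left to right, this step is an addition of the S-H bond of a single thiol molecule across a carbonyl oxide, computed in the gas phase.

In `C[C:7](C)=[O+:1][O-:3]`, C7 bears two methyl groups and is drawn with a double bond to O1; O1 carries the formal positive charge and is bonded to O3, which carries the formal negative charge. In `CC(=O)OCCC[SH:8]`, H8 is bonded to S8, and S8 stands at one end of a chain of three methylene groups; the other end of the chain carries the ester group, and none of its bonds is drawn as changing. In `CC(=O)OCCC[S:8][C:7](C)(C)[O:1][OH:3]`, C7 has four single bonds, to S8, O1 and the two methyl carbons, and the former H8 stands on O3, so the formal charges are gone and C7-O1 drops to a single bond.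

Unless something else is named, barriers are counted from the complex of the two partners and given in electronic energy, in the gas phase, at B3LYP-D3(BJ)/def2-SVP. By bond order is meant the Wiberg bond order in the IAO basis, by charge the IAO charge.

Where does the transition state lie? 22% of the stretch of the path in which the bonds change lies before the transition state. At the transition state the three forming and breaking bonds stand, on average, at 28% of their change in bond order; under 40% counts as early and over 60% as late, so it is early; the per cent of the stretch measures something else, the place on the way. Turning to the atoms H8 and C7, once 22% of the stretch of the path in which the bonds change lies behind, the electronic energy at B3LYP-D3(BJ)/def2-SVP in the gas phase has come to 4.7 kcal/mol above the complex of the two partners; C7-S8 measures 2.84 Å (bond order 0.19), O3-H8 measures 1.36 Å (0.33), S8-H8 measures 1.54 Å (0.63).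

How high is that barrier? The calculation gives a 4.7 kcal/mol barrier at B3LYP-D3(BJ)/def2-SVP in the gas phase, in electronic energy, above the complex of the two partners. Beside it stands a 6.7 kcal/mol barrier at ωB97M-V/def2-TZVP//B3LYP-D3(BJ)/def2-SVP in the gas phase, in electronic energy, above the complex of the two partners.

How do O3-H8 and S8-H8 stand at the transition state? O3-H8 and S8-H8 are about equally far along at the transition state. Do these two change together or one after the other along the path? Along the path O3-H8 and S8-H8 change together. Along the path the bonds change in one stage.

At what place on the path does each bond reach the midpoint of its change? O3-H8 reaches half of its change at 25% of the stretch of the path in which the bonds change. S8-H8 reaches half of its change at 25% of that stretch. C7-S8 reaches half of its change at 40% of that stretch.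

The atoms to look at next are S8 and C7, and O3 with the former H8. Once 76% of the stretch of the path in which the bonds change lies behind, the electronic energy at B3LYP-D3(BJ)/def2-SVP in the gas phase has come to 12.7 kcal/mol below the complex of the two partners; C7-S8 measures 2.27 Å (bond order 0.72), O3-H8 measures 1.00 Å (0.75), S8-H8 measures 2.10 Å (0.14). The point at 76% of that stretch is not the path's end: its energy stands 13.3 kcal/mol above the minimum at the product end of the path. The step carries a -26.0 kcal/mol reaction energy at B3LYP-D3(BJ)/def2-SVP in the gas phase, in electronic energy, between the minima at the two ends of the path.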